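Both partners can be read straight from their drawings. In `CC[C:5](C)=[N+:1]=[N-:2]` the diazo carbon C5 carries a methyl group and an ethyl group, and the chain of atoms runs from C5 through N1 to the terminal nitrogen N2, with a formal positive charge on N1 and a formal negative charge on N2. In `C[C:7]#[C:9]CC(=O)OC` the triple bond joins C7 and C9. C7 carries a methyl group, and C9 carries a methylene group that leads on to the methyl ester, so the ester group stands one carbon away from C9. The step joins the two partners as `CC[C:5](C)=[N+:1]=[N-:2].COC(=O)C[C:9]#[C:7]C>>CC[C@@:5]1(C)[N:1]=[N:2][C:7](C)=[C:9]1CC(=O)OC`.

The step drawn here, read from left to right, is a 1,3-dipolar cycloaddition of a diazo compound to an alkyne.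

Two bonds form, C5-C9 and N2-C7. C5-N1 drops to a single bond, and C9-C7 drops to a double bond. The product `CC[C@@:5]1(C)[N:1]=[N:2][C:7](C)=[C:9]1CC(=O)OC` holds a ring of five atoms, C5, N1, N2, C7 and C9, in which C5 keeps its methyl and ethyl groups, C7 keeps its methyl group, and the methylene group with the ester stays on C9.

Here the level is B3LYP-D3(BJ)/def2-SVP in the gas phase, energies are told in electronic energy and a barrier is measured from the complex of the two partners, save where something else is named. The bond orders are of Wiberg's kind, in the IAO basis.

The atom pairs to watch along the path are C5 with C9 and N2 with C7, the two pairs that the new bonds join. The point at 2% of the stretch of the path in which the bonds change has an electronic energy at B3LYP-D3(BJ)/def2-SVP in the gas phase of 11.7 kcal/mol above the complex of the two partners, with 2.68 Å for C5-C9 (bond order 0.06), 2.62 Å for N2-C7 (0.06).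

How high is the barrier between the two partners and the ring? The calculation gives a barrier that comes to 18.4 kcal/mol in electronic energy above the complex of the two partners at B3LYP-D3(BJ)/def2-SVP in the gas phase. Beside it stands a barrier that comes to 19.5 kcal/mol in electronic energy above the complex of the two partners at ωB97M-V/def2-TZVP//B3LYP-D3(BJ)/def2-SVP in the gas phase.

Where on the path does the transition state lie? The transition state is reached at 31% of the stretch of the path in which the bonds change. The bonds to read there are again C5-C9 and N2-C7. The point at 31% of the stretch of the path in which the bonds change has an electronic energy at B3LYP-D3(BJ)/def2-SVP in the gas phase of 18.4 kcal/mol above the complex of the two partners, with 2.32 Å for C5-C9 (bond order 0.26), 2.31 Å for N2-C7 (0.24). From the point at 31% of that stretch the energy has 68.0 kcal/mol yet to fall to the minimum at the product end of the path. The step has a reaction energy that comes to -49.6 kcal/mol in electronic energy between the minima at the two ends of the path at B3LYP-D3(BJ)/def2-SVP in the gas phase.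

How far have the two forming bonds come at the transition state? At the transition state the two forming bonds stand, on average, at 24% of their change in bond order; under 40% counts as early and over 60% as late, so it is early; the per cent of the stretch measures something else, the place on the way. The path runs in one stage.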